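In `O=[C:8]1[CH2:3][CH:5]=[CH:7][C@@H:2](c2ccccc2Cl)[O:1]1>>O=[C:8]=[O:1].Clc1ccccc1/[CH:2]=[CH:7]\[CH:5]=[CH2:3]`, the left-hand structure places a hydrogen, an ortho-chlorophenyl group and the ring oxygen O1 on C2, and O1 leads on to C8, the carbonyl carbon of a cyclic ester. The step drawn here, read from left to right, is a retro-hetero-Diels-Alder loss of carbon dioxide from a 3,6-dihydro-2-pyranone to a diene. The ring of `O=[C:8]1[CH2:3][CH:5]=[CH:7][C@@H:2](c2ccccc2Cl)[O:1]1` holds six atoms: O1, C8, C3, C5, C7 and C2, which closes back on O1. The exocyclic carbonyl oxygen on C8 carries no label and keeps its double bond on both sides of the arrow. C3 is a methylene group between C8 and the alkene. C5 and C7 are the two alkene carbons, each with one hydrogen, joined by the one double bond within the ring. C2 is the one stereocentre of the molecule, and its ortho-chlorophenyl group is the one carbon substituent on the ring; the chlorine stands on the benzene ring at the carbon next to the one bonded to C2. Two ring bonds break, C3-C8 and C2-O1. The O1-C8 bond between them rises to a double bond, so C8 departs bearing two doubly bonded oxygens, as carbon dioxide, `O=C=O`. In the remaining chain of four carbons, C3-C5 rises to a double bond, C7-C2 rises to a double bond, and C5-C7 drops to a single bond. The open chain `[CH2:3]=[CH:5]/[CH:7]=[CH:2]\c1ccccc1Cl` is new: C3 is now a terminal methylene, the stereocentre at C2 is gone, and C2 bears its hydrogen and the ortho-chlorophenyl group on a double bond to C7, drawn cis, with the aryl group and C5 on the same side. B3LYP-D3(BJ)/def2-SVP, gas phase, for energies, geometries and harmonic frequencies alike; in this class one molecule passes through the saddle point, and both barriers count from the reactant at its lowest located minimum. Added here is the change in zero-point energy, the energy that a molecule's vibrations keep even at absolute zero. The barrier goes from 41.1 kcal/mol in electronic energy to 38.6 kcal/mol with zero-point energy: by -2.5 kcal/mol. 491 reactions counted for the class: a median correction of -2.5 kcal/mol, four in five between -2.8 kcal/mol and -2.1 kcal/mol. For a further reaction of the class: its electronic barrier less 2.5 kcal/mol, margin 0.4 kcal/mol: enough in at least four of five counted reactions. Here: 41.1 kcal/mol less 2.5 kcal/mol leaves 38.6 kcal/mol, against 38.6 kcal/mol computed: 0.0 kcal/mol apart, inside the margin. This step's electronic barrier is better taken from ωB97M-V/def2-TZVP, which on the same geometries gives 48.8 kcal/mol.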